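Let us begin with what the forecaster could see: the drawn structures and the list of changing bonds, and no number from the calculation. The reaction on the board is `C=[C:5]([CH:7]=O)[C:3]1=[C:9]([OH:2])C1>>C=[C:5]=[C:3]1C[C:9]1=[O:2].O=[CH2:7]`.

Let us read it slowly. The three-membered ring holds C3, C9 and a methylene carbon, with a double bond between C3 and C9. C9 carries the hydroxyl group, O2-H2. C3 carries C5, and C5 carries a methylene end by a double bond and also the formyl carbon C7. Six atoms take part, H2, O2, C9, C3, C5 and C7, and at the transition state they form a ring of six atoms. C7-H2 forms. O2-H2 breaks, and C5-C7 breaks. C9-O2 rises to a double bond, C9-C3 drops to a single bond, and C3-C5 rises to a double bond. C5 becomes the central carbon of an allene, the ring becomes a ketone, and C7 leaves with H2 as `C=O`.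

What can someone with only this drawing say about the barrier? The forecaster reasoned that an enol hydroxyl is a good hydrogen donor in a cyclic transfer. The forecaster argued that turning an enol into a ketone would supply a strong pull. The forecaster thought that moving the double bond out of the three-membered ring would help as well. Against this, delivery of the hydrogen to a carbonyl carbon should be somewhat less favourable for the transfer. Forcing C5 toward linearity should also cost some reorganisation. The forecaster judged that a cyclic six-centre shift with carbon-carbon cleavage would carry an intrinsic cost of its own. The forecaster concluded that the drives would offset part of that cost, and that the barrier would lie beneath that of the same fragmentation in a system with no such ring.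

For the geometry, the forecaster reasoned that a step releasing energy should have a transition state that is not late. The forecaster pictured C5-C7 clearly stretched at that point. O2-H2 would be modestly elongated. The forecaster concluded that the transition state would be central.

Now we turn to the calculation. Unless something else is named, an energy here is an electronic energy at ωB97M-V/def2-TZVP on geometries from B3LYP-D3(BJ)/def2-SVP in the gas phase, and a barrier is counted from the minimum at the reactant end of the path. How high is the climb? On the geometries optimised at B3LYP-D3(BJ)/def2-SVP, the saddle point's and those of the minima on both sides, the barrier in electronic energy above the minimum at the reactant end of the path in the gas phase comes to 83.6 kcal/mol at B3LYP-D3(BJ)/def2-SVP, 89.0 kcal/mol at M06-2X/def2-TZVP and 87.8 kcal/mol at ωB97M-V/def2-TZVP. The blind forecast of 33.0 kcal/mol for the barrier in electronic energy above the minimum at the reactant end of the path at ωB97M-V/def2-TZVP//B3LYP-D3(BJ)/def2-SVP in the gas phase came out 54.8 kcal/mol too low. The step as a whole carries a 32.9 kcal/mol reaction energy in electronic energy between the minima at the two ends of the path at ωB97M-V/def2-TZVP//B3LYP-D3(BJ)/def2-SVP in the gas phase. At this level the step is uphill, so the forecaster's guess that it would release energy does not hold.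

The saddle point has a single imaginary frequency of 1535i cm-1. What moves in that mode? O2-H2 makes up 51% of the stretching of the three forming and breaking bonds in the imaginary mode, and C7-H2 makes up 48% of the stretching of the three forming and breaking bonds in the imaginary mode. C5-C7 makes up 1% of the stretching of the three forming and breaking bonds in the imaginary mode.

Now we take the bonds one at a time, beginning with the hydroxyl bond. We start with O2-H2 measuring 0.98 Å at the reactant end of the path and arrive at O2-H2 measuring 1.26 Å at the transition state. The forecast of 1.25 Å for O2-H2 came out 0.01 Å too short, which counts as a hit. The breaking carbon-carbon bond comes next, with C5-C7 measuring 1.49 Å at the reactant end of the path and then C5-C7 measuring 2.03 Å at the transition state. The forecast of 2.05 Å for C5-C7 came out 0.02 Å too long, which counts as a hit. On the receiving side we have C7-H2 measuring 1.37 Å, and then C7-H2 measuring 1.12 Å at the product end of the path.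

What happens to the charges on the atoms that exchange the hydrogen? By bond order is meant the Wiberg bond order in the IAO basis, by charge the IAO charge, at B3LYP-D3(BJ)/def2-SVP. H2 carries a charge of 0.37 e on H2 at the reactant end of the path and then a charge of 0.21 e on H2 at the transition state. C7 carries a charge of 0.27 e on C7 at the reactant end of the path and then a charge of 0.11 e on C7 at the transition state. O2 carries a charge of -0.42 e on O2 at the reactant end of the path and then a charge of -0.36 e on O2 at the transition state.

Around the ring of six we find a bond order of 0.45 for C7-H2, a bond order of 0.41 for O2-H2 and a bond order of 0.41 for C5-C7. The bonds that shift between single and double show a bond order of 1.43 for C9-O2, a bond order of 1.31 for C9-C3 and a bond order of 1.37 for C3-C5.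

How far has each bond come on its way? C7-H2 has covered 50% of the way to its product bond order, and O2-H2 has covered 49% of the way to its product bond order. C5-C7 has covered 61% of the way to its product bond order. At the transition state, C7-H2 and O2-H2 are about equally far along. On average the three forming and breaking bonds stand at 53% of their change in bond order at the transition state, and the structure has a synchronicity of 0.93 at the transition state. Along the path the bonds change in one stage. The blind forecast that the transition state would be central holds: the transition state is central.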